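`CN(C)C(=O)c1ccc(-[c:9]2[n:6][s:8][c:2](=O)[o:7]2)o1`

How high is the barrier of this step, and which number do I quote? Start with the drawing. The five-membered ring holds C9, N6, S8, C2 and O7. C9 carries the furan ring, and that furan ring bears the dimethylamide group on its other carbon next to oxygen. C2 carries the exocyclic carbonyl oxygen, while N6 and S8 have no substituent. The step as drawn is `CN(C)C(=O)c1ccc(-[c:9]2[n:6][s:8][c:2](=O)[o:7]2)o1>>CN(C)C(=O)c1ccc([C:9]#[N+:6][S-:8])o1.O=[C:2]=[O:7]`. As drawn, from left to right, this step is a loss of carbon dioxide from a 1,3,4-oxathiazol-2-one to a nitrile sulfide. Reading the two sides against each other, C9-O7 and S8-C2 break, and C2 departs with O7 and its carbonyl oxygen.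

What might one make of this from the structures alone? The forecaster reasoned that forming carbon dioxide would repay much of the cost of the broken ring bonds. It reasoned that the high-energy nitrile sulfide would roughly balance that gain. It expected the reaction energy to stay on the downhill side. The forecaster argued that the barrier would be paid for by two sigma bonds stretching in one asynchronous but concerted motion. The conjugating furan ring should ease that barrier somewhat.

Now to the energies. The level is ωB97M-V/def2-TZVP//B3LYP-D3(BJ)/def2-SVP in the gas phase and the energies are given in electronic energy, unless something else is named; a barrier is counted from the reactant at its lowest located minimum. For the saddle point the calculation gives a 44.4 kcal/mol barrier in electronic energy above the reactant at its lowest located minimum at ωB97M-V/def2-TZVP//B3LYP-D3(BJ)/def2-SVP in the gas phase. On the height of the climb, the blind forecast of 33.0 kcal/mol for the barrier in electronic energy above the reactant at its lowest located minimum at ωB97M-V/def2-TZVP//B3LYP-D3(BJ)/def2-SVP in the gas phase was 11.4 kcal/mol too low.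

The saddle point stays the same from here on, and each kind of energy gives it its own number. Next on the ladder comes a 42.2 kcal/mol barrier in electronic energy with zero-point energy above the reactant at its lowest located minimum at ωB97M-V/def2-TZVP//B3LYP-D3(BJ)/def2-SVP in the gas phase. One rung on stands a 42.8 kcal/mol barrier in enthalpy above the reactant at its lowest located minimum at ωB97M-V/def2-TZVP//B3LYP-D3(BJ)/def2-SVP in the gas phase. The next rung brings a 40.7 kcal/mol barrier in free energy (harmonic, 1 atm) above the reactant at its lowest located minimum at ωB97M-V/def2-TZVP//B3LYP-D3(BJ)/def2-SVP in the gas phase. The low modes can be handled another way, which yields a 41.2 kcal/mol barrier in free energy (low modes after Grimme, 1 atm) above the reactant at its lowest located minimum at ωB97M-V/def2-TZVP//B3LYP-D3(BJ)/def2-SVP in the gas phase. The standard state is the reference condition at which the free energy of a dissolved molecule is quoted: a fixed concentration of solute, on the molar scale in place of a fixed gas pressure. On that scale the harmonic treatment yields a 40.7 kcal/mol barrier in free energy (harmonic, 1 M) above the reactant at its lowest located minimum at ωB97M-V/def2-TZVP//B3LYP-D3(BJ)/def2-SVP in the gas phase. The Grimme treatment on the same scale yields a 41.2 kcal/mol barrier in free energy (low modes after Grimme, 1 M) above the reactant at its lowest located minimum at ωB97M-V/def2-TZVP//B3LYP-D3(BJ)/def2-SVP in the gas phase.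

So much for the climb; where does the step lead? The path ends with a reaction energy of 8.1 kcal/mol in electronic energy between the minima at the two ends of the path at B3LYP-D3(BJ)/def2-SVP in the gas phase. The same two ends show a reaction energy of 18.2 kcal/mol in electronic energy between the minima at the two ends of the path at ωB97M-V/def2-TZVP//B3LYP-D3(BJ)/def2-SVP in the gas phase. The two products come to a reaction energy of 22.3 kcal/mol in electronic energy between the separate, relaxed molecules of the two sides at ωB97M-V/def2-TZVP//B3LYP-D3(BJ)/def2-SVP in the gas phase. The blind forecast of -4.0 kcal/mol for the reaction energy in electronic energy between the separate, relaxed molecules of the two sides at ωB97M-V/def2-TZVP//B3LYP-D3(BJ)/def2-SVP in the gas phase was 26.3 kcal/mol too low.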